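Task: trace the step `CC[C:2]#[N+:4][CH2-:3].COC(OC)[C:5]#[C:9]C>>CC[C:2]1=[N:4][CH2:3][C:9](C)=[C:5]1C(OC)OC` along its path from the reactant end to the product end, and state how high the barrier stands and where the transition state lies.

The answer begins at the reactant end, with two separate molecules. One of them is `CC[C:2]#[N+:4][CH2-:3]`. Its chain runs from an ethyl group through C2 and N4 to C3. C2 carries the ethyl group, N4 sits between C2 and C3 and bears a formal positive charge, and C3 is a methylene end with a formal negative charge. The other molecule is `COC(OC)[C:5]#[C:9]C`. Its two alkyne carbons are C5 and C9, joined by a triple bond. C5 carries a carbon with two methoxy groups, and C9 carries a methyl group.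

The step drawn here, read from left to right, is a 1,3-dipolar cycloaddition of a nitrile ylide to an alkyne.

The product `CCC1=NCC(C)=C1C(OC)OC` contains a ring of five atoms. Three of these atoms come from the first molecule and two from the second. In the labelled form, `CC[C:2]1=[N:4][CH2:3][C:9](C)=[C:5]1C(OC)OC`, the ethyl group stays on C2, the methyl group on C9 and the carbon with the two methoxy groups on C5. Two bonds form: C2-C5 and C3-C9. Both are carbon-carbon bonds, and each joins a carbon of one molecule to a carbon of the other. C2-N4 and C5-C9 each drop to a double bond, as the drawing shows. C3-N4 is drawn as a single bond on both sides of the arrow.

Two conventions apply from here on. Read every energy as electronic energy at B3LYP-D3(BJ)/def2-SVP in the gas phase unless the sentence names something else, and every barrier as measured from the complex of the two partners. The bond orders are of Wiberg's kind, in the IAO basis and the charges are IAO charges.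

The atoms to watch on the climb are the pairs C2 with C5 and C3 with C9. 25% of the way along the stretch of the path in which the bonds change the electronic energy at B3LYP-D3(BJ)/def2-SVP in the gas phase lies 10.7 kcal/mol above the complex of the two partners; C2-C5 measures 2.48 Å (bond order 0.15), C3-C9 measures 2.63 Å (0.15).

Where does the transition state lie? The transition state lies at 29% of the stretch of the path in which the bonds change. How high does it stand? The climb comes out as a barrier above the complex of the two partners, in electronic energy at B3LYP-D3(BJ)/def2-SVP in the gas phase that comes to 10.8 kcal/mol. Beside that value stands a barrier above the complex of the two partners, in electronic energy at ωB97M-V/def2-TZVP//B3LYP-D3(BJ)/def2-SVP in the gas phase that comes to 11.9 kcal/mol.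

Is this transition state early or late? Early or late is judged here by the bond orders: on average the two forming bonds have come 18% of their way at the transition state (early under 40%, late over 60%), which makes it early; the place on the way, in per cent of the stretch, is a second measure. The path runs in one stage.

How do C2-C5 and C3-C9 stand past the transition state? 97% of the way along the stretch of the path in which the bonds change the electronic energy at B3LYP-D3(BJ)/def2-SVP in the gas phase lies 60.2 kcal/mol below the complex of the two partners; C2-C5 measures 1.69 Å (bond order 0.96), C3-C9 measures 1.55 Å (0.98). The point at 97% of that stretch is not the path's end: its energy stands 27.9 kcal/mol above the minimum at the product end of the path. The calculation gives a -88.1 kcal/mol reaction energy between the minima at the two ends of the path, in electronic energy at B3LYP-D3(BJ)/def2-SVP in the gas phase.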